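`CCC[C:4]#[N+:2][S-:7].C=CC[CH:6]=[CH2:3]`

We change one group and nothing else: the substituent on C4 is a propyl group in one member and a (methoxycarbonyl)methyl group in the other. Let us put the propyl member on the board with its labels: `CCC[C:4]#[N+:2][S-:7].C=CC[CH:6]=[CH2:3]>>C=CC[C@H:6]1[S:7][N:2]=[C:4](CCC)[CH2:3]1`. The molecule on the left has C4 triply bonded to N2, a formal positive charge on N2 and a formal negative charge on S7. The diene `C=CC[CH:6]=[CH2:3]` offers C3 and C6 at one of its double bonds, and its other double bond stays as drawn in the product. Two bonds form, C4-C3 and S7-C6, while C4-N2 drops to a double bond and C3-C6 drops to a single bond. The product holds a five-membered ring with sulfur and nitrogen side by side. For the second member we swap in `COC(=O)C[C:4]#[N+:2][S-:7]` and keep the same diene. The varied group therefore sits directly on C4, an atom that gains a bond.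

That leaves us some open questions. How high is the barrier in each member? What happens at C4-C3, the new bond on the carbon that carries the group? What happens at S7-C6, at the other end of the forming ring? And where does each step end?

Let us fix the convention for energies: energies are given in electronic energy at ωB97M-V/def2-TZVP//B3LYP-D3(BJ)/def2-SVP in the gas phase, unless something else is named, and a barrier is counted from the separated molecules. In the calculation, going from the (methoxycarbonyl)methyl member to the propyl member raises the barrier in electronic energy above the separated molecules at ωB97M-V/def2-TZVP//B3LYP-D3(BJ)/def2-SVP in the gas phase by 3.2 kcal/mol, from 6.0 kcal/mol to 9.2 kcal/mol.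

Now we look at the two transition states, one bond at a time. For any talk of how far a bond has come, by bond order is meant the Wiberg bond order in the IAO basis, at B3LYP-D3(BJ)/def2-SVP. We begin with the atom that carries the group, and the propyl structure shows C4-C3 at 2.22 Å and S7-C6 at 2.81 Å at the transition state of the propyl member. Its partner structure has C4-C3 at 2.23 Å and S7-C6 at 2.87 Å at the transition state of the (methoxycarbonyl)methyl member. Set side by side, the two members are about the same in the C4-C3 distance, the mean share of their change in bond order that the two forming bonds have made and the synchronicity, all at the transition state. Then we turn to the other new bond, at the sulfur end: S7-C6 at the transition state of the propyl member, 2.81 Å, is shorter than that bond at the transition state of the (methoxycarbonyl)methyl member, 2.87 Å. Looking along the whole path, the transition state is early in both members.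

Where does each step end? As computed, the reaction energy in electronic energy between the separate, relaxed molecules of the two sides at ωB97M-V/def2-TZVP//B3LYP-D3(BJ)/def2-SVP in the gas phase for the (methoxycarbonyl)methyl member, -57.8 kcal/mol, is lower than that for the propyl member, -52.7 kcal/mol. For one last look at the barrier, the barrier in electronic energy above the separated molecules at B3LYP-D3(BJ)/def2-SVP in the gas phase for the propyl member, 4.1 kcal/mol, is higher than that for the (methoxycarbonyl)methyl member, -0.2 kcal/mol.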